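How high is the barrier of the step `COC(=O)[C@]1(SC)C[C@H:5]2[CH:2]=[N:9][C@@H:4]1[N:8]=[N:1]2>>COC(=O)[C@]1(SC)C[CH:5]=[CH:2][N:9]=[CH:4]1.[N:1]#[N:8]`, and how far does that number differ from one level to another?

Let us start with what is drawn. Three two-atom bridges join C4 and C5 in the reactant. One bridge is N1-N8, drawn as a double bond. A second is N9-C2, also drawn as a double bond. The third is a pair of carbons: a methylene group attached to C5, and a carbon attached to C4 that carries both a methyl ester group and a methylthio group. So the ester and the sulfur group sit next to C4, while C5 has only the methylene group as its carbon neighbour in that bridge. C4 and C5 each carry one hydrogen.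

Now read across the arrow. Two bonds break, C5-N1 and N8-C4, and N1-N8 rises to a triple bond as that unit departs as dinitrogen. In the ring left behind, C5-C2 rises to a double bond, C4-N9 rises to a double bond, and N9-C2 drops to a single bond. That ring has six members, and both groups stay on their carbon. As drawn, from left to right, this step is a retro-Diels-Alder loss of dinitrogen from the bridged adduct of an azine and an alkene or allene.

The saddle point and the minima on both sides were optimised at B3LYP-D3(BJ)/def2-SVP, and each other level here is a single point on those structures. Three questions are open. How high is the saddle point? What is the reaction energy? How far do these numbers differ from level to level?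

What follows is electronic energy at B3LYP-D3(BJ)/def2-SVP in the gas phase, with each barrier counted from the reactant at its lowest located minimum, wherever nothing else is named. The saddle point of this step stands at an 8.6 kcal/mol barrier above the reactant at its lowest located minimum, in electronic energy at B3LYP-D3(BJ)/def2-SVP in the gas phase. For the whole step, the calculation finds a reaction energy that comes to -32.2 kcal/mol between the separate, relaxed molecules of the two sides, in electronic energy at B3LYP-D3(BJ)/def2-SVP in the gas phase.

Take M06-2X/6-311+G(d,p) next. The saddle point now stands at a 10.6 kcal/mol barrier above the reactant at its lowest located minimum, in electronic energy at M06-2X/6-311+G(d,p)//B3LYP-D3(BJ)/def2-SVP in the gas phase. The whole step comes to a reaction energy that comes to -35.5 kcal/mol between the separate, relaxed molecules of the two sides, in electronic energy at M06-2X/6-311+G(d,p)//B3LYP-D3(BJ)/def2-SVP in the gas phase. From B3LYP-D3(BJ)/def2-SVP to M06-2X/6-311+G(d,p)//B3LYP-D3(BJ)/def2-SVP the barrier, counted from the reactant at its lowest located minimum, rises by 2.0 kcal/mol; both barriers are in electronic energy in the gas phase.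

The remaining level is PBE0-D3(BJ)/def2-SVP. Its single point places the saddle point at a 12.0 kcal/mol barrier above the reactant at its lowest located minimum, in electronic energy at PBE0-D3(BJ)/def2-SVP//B3LYP-D3(BJ)/def2-SVP in the gas phase. For the whole step it gives a reaction energy that comes to -23.9 kcal/mol between the separate, relaxed molecules of the two sides, in electronic energy at PBE0-D3(BJ)/def2-SVP//B3LYP-D3(BJ)/def2-SVP in the gas phase. From B3LYP-D3(BJ)/def2-SVP to PBE0-D3(BJ)/def2-SVP//B3LYP-D3(BJ)/def2-SVP the barrier, counted from the reactant at its lowest located minimum, rises by 3.4 kcal/mol; both barriers are in electronic energy in the gas phase.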